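The bonds to be broken and made stand in `O=[C:8]1[CH2:7][C@@:1](c2cccc(Cl)c2)(C(F)(F)F)[O:9]1>>O=[C:8]=[O:9].FC(F)(F)[C:1](c1cccc(Cl)c1)=[CH2:7]`: C7-C8 and C1-O9 break, and C7-C1 and O9-C8 each rise to a double bond. As drawn, from left to right, this step is a loss of carbon dioxide from a beta-lactone ([2+2] cycloreversion to an alkene).

The reactant holds a four-membered ring of three carbon atoms and one oxygen atom, and that ring is a cyclic ester. Within it, C8 is the carbonyl carbon, which bears its exocyclic oxygen by a double bond. C8 is joined to the ring oxygen O9 and to C7, a methylene carbon with two hydrogens. C7 is joined to C1, and C1 is bonded to O9, which completes the ring. C1 bears no hydrogen. Its four substituents are C7, O9, a trifluoromethyl group and a phenyl ring that carries chlorine meta to the point of attachment. These four substituents are all different, and C1 is a stereocentre with the configuration as drawn. C7 carries nothing beyond its two hydrogens and its two ring neighbours, and C8 nothing beyond its ring neighbours and the carbonyl oxygen. Every bond that changes is a bond of the ring. The bonds from C1 to the trifluoromethyl group and to the aryl ring stand on no list of change, and neither does any bond within those groups.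

What is new on the right is a carbon-carbon double bond, C7-C1, in an alkene whose C1 bears the trifluoromethyl group and the aryl ring and whose C7 is a terminal methylene. Also new is a separate molecule of carbon dioxide, in which C8 bears O9 and the carbonyl oxygen, each by a double bond. The stereocentre at C1 is gone with the ring.

Both barriers count from the reactant at its lowest located minimum, at B3LYP-D3(BJ)/def2-SVP in the gas phase, with geometries and harmonic frequencies of that level; in this class one molecule passes through the saddle point. Zero-point energy is what a molecule's vibrations keep at absolute zero; a barrier takes in its change from starting point to saddle point. This reaction's barrier: 38.5 kcal/mol in electronic energy, 36.3 kcal/mol with zero-point energy; the correction is -2.2 kcal/mol. Four in five of 170 counted reactions of the class show a correction from -2.8 kcal/mol to -2.0 kcal/mol, median -2.4 kcal/mol. For a further reaction of the class: its electronic barrier less 2.4 kcal/mol, margin 0.4 kcal/mol: enough in at least four of five counted reactions. Here: 36.1 kcal/mol with the median correction, 36.3 kcal/mol by the calculation: 0.2 kcal/mol apart, inside the margin. This step's electronic barrier is better taken from ωB97M-V/def2-TZVP, which on the same geometries gives 46.5 kcal/mol.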